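Start at the reactant end of the path, before any bond has started to change. The molecule there is `CCC/[N:8]=[C:1](\C)[O:7][c:9]1ccccc1`, a phenyl imidate, and the other end of the path is `CCC[N:8]([C:1](C)=[O:7])[c:9]1ccccc1`, a tertiary amide. The step drawn here, read from left to right, is a Chapman rearrangement.

Note to self: go through the reactant atom by atom. C1 carries three things: a methyl group, a double bond to N8 and a single bond to O7. N8 carries the propyl group as its one substituent besides C1. O7 links C1 to C9, and C9 is the ipso carbon of a phenyl group. The double bond between C1 and N8 is drawn with a defined geometry: the propyl group on N8 and the methyl group on C1 stand on the same side, and O7 stands on the side opposite the propyl group. The phenyl ring is a six-membered carbon ring with no substituent apart from the oxygen. The two ring carbons next to C9 bear hydrogen and no other group.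

Now the product, read the same way. N8 has three carbon substituents: the propyl group, the phenyl group through C9, and C1. C1 carries the methyl group and a double bond to O7, making an acetyl group on nitrogen. O7 is now a terminal carbonyl oxygen with one neighbour.

The bond changes, read off the two drawings. N8 and O7 are both bonded to C1, and C9 goes from one of them to the other. C9-N8 is the new bond. C9-O7 breaks. O7-C1 rises to a double bond. C1-N8 drops to a single bond. That makes one bond formed, one broken and two changing order, all within the four atoms C1, O7, N8 and C9.

Bookkeeping: both structures are neutral, with no formal charges, and they are isomers, so the step is one molecule rearranging on its own. The phenyl ring stays intact from end to end, attached through C9 at both ends. The propyl group stays on N8 and the methyl group stays on C1.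

A bond's progress is the share made of its change in Wiberg bond order from end to end of the path; the energies, electronic, in the gas phase, at B3LYP-D3(BJ)/def2-SVP, count from the minimum at the reactant end of the path. The step has a barrier of 40.5 kcal/mol and a reaction energy of -18.7 kcal/mol. The saddle point in numbers: C9-N8 1.83 Å (bond order 0.51) and C9-O7 1.70 Å (bond order 0.57). The 126 steps of its class, computed alike, have a median of 46% for how far the two forming and breaking bonds have come at the saddle point, and eight of ten lie between 45% and 47%; here it is 46% on the mean: this step lies at that median. Up to a reaction energy of -18.7 kcal/mol, their median, these steps make up the more downhill half, with saddle points at a median of 46%; the other half at 46%: within a point of each other: in this class the two halves do not part; this step is of the more downhill half. The 154 classes computed alike, cut in three by their median reaction energies: in the most downhill third (-108.0 kcal/mol to -35.0 kcal/mol) the classes' saddle points lie at a median of 26%, in the middle third at 39%, in the third at the uphill end (-10.0 kcal/mol to +38.3 kcal/mol) at 51%; this step's class, at -18.7 kcal/mol, is of the middle third; for related steps textbooks know this direction, the more downhill the earlier the saddle point, as the Hammond postulate. In this step's class the bonds have come within one point of the class's median in eight of ten or more of the steps: so much to allow for on a next step of the class.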